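`CC[C:4](=[O:2])[CH-:7][N+:5]#[C:1]CC(=O)OC`

Start with the bonds you have to make and break, all of them among C1, O2, N5, C4 and C7: `CC[C:4](=[O:2])[CH-:7][N+:5]#[C:1]CC(=O)OC>>CC[c:4]1[o:2][c:1](CC(=O)OC)[n:5][cH:7]1`. As drawn, from left to right, this step is a ring closure of a C-acyl nitrile ylide to an oxazole. What do you have on the left? One open-chain molecule, with a formal minus charge on C7 and a formal plus charge on N5. C7 carries one hydrogen, C4 an ethyl group, and C1 a methylene group that leads on to a methyl ester. And on the right? One molecule again, the oxazole, a five-membered ring with no formal charges. Which bond is new? C1-O2 forms: O2, the carbonyl oxygen on the left, becomes bonded to C1, the carbon at the end of the triple bond. The two ends of the new bond lie in the same molecule, so no partner comes in from outside. And which bond is gone? None outright: each pair of atoms bonded on the left stays bonded on the right, and the rest of the change lies in bond orders. Draw the ring with alternating single and double bonds and you can read them off. C4-O2 drops to a single bond. C7-C4 rises to a double bond. C1-N5, a triple bond on the left, drops to a double bond.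

In this class one molecule becomes another; both reaction energies are taken between the reactant and the product, each at its lowest located minimum, the reactant side's energy being taken off the product side's; everything here is at B3LYP-D3(BJ)/def2-SVP in the gas phase, the geometries and harmonic frequencies too; 298.15 K, every species an ideal gas at 1 atm; the entropy term means minus the temperature times the entropy of the product side less that of the reactant side, so lost entropy shows as a plus. A correction of +3.7 kcal/mol leads from this step's reaction energy of -40.2 kcal/mol in electronic energy to -36.5 kcal/mol in free energy. As many molecules come out as went in, so free motion is neither won nor lost to speak of: the entropy term alone comes to +2.0 kcal/mol; beside the entropy term stands +1.7 kcal/mol of zero-point energy and thermal enthalpy. Leaving the class aside and counting all 17,607 computed steps in which one molecule becomes another, none larger than 26 non-hydrogen atoms, the corrections have their median at +0.1 kcal/mol; -1.6 kcal/mol to +3.1 kcal/mol holds four in five; where no class is known, the rule by the count of molecules adds nothing to the electronic reaction energy; keep a margin of 3.0 kcal/mol. Counting this class alone, 54 steps give a median correction of +4.0 kcal/mol, four in five between +2.9 kcal/mol and +4.7 kcal/mol; this step lies inside that range. The class's own rule puts the reaction energy in free energy of a further step of the class at its electronic reaction energy plus 4.0 kcal/mol, margin 1.1 kcal/mol, and at least four in five of the counted corrections lie that near the median; such a margin covers the correction alone and says nothing of how accurate either reaction energy is. Here the rule by the count of molecules leaves -40.2 kcal/mol as it stands, and the calculation gives -36.5 kcal/mol: a gap of 3.7 kcal/mol, outside that rule's margin of 3.0 kcal/mol. With the class known, -40.2 kcal/mol plus 4.0 kcal/mol comes to -36.2 kcal/mol, which leaves 0.3 kcal/mol to the computed -36.5 kcal/mol, inside the class's margin of 1.1 kcal/mol; here the class's rule comes nearer. On the same geometries the more reliable ωB97M-V/def2-TZVP gives this step an electronic reaction energy of -49.1 kcal/mol.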